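`CC(C)(C)[CH:4]=[N+:2]=[N-:5].C[C:3]#[C:1]C=O`

I start with what is drawn. C4 carries a tert-butyl group and one hydrogen, and it is double-bonded to N2, which is double-bonded to the terminal N5. On the other partner C1 carries the aldehyde group and C3 carries a methyl group, with a triple bond between them. The reaction as drawn is `CC(C)(C)[CH:4]=[N+:2]=[N-:5].C[C:3]#[C:1]C=O>>CC(C)(C)[C@@H:4]1[N:2]=[N:5][C:3](C)=[C:1]1C=O`. I read the changes off it. C4-C1 forms. N5-C3 forms. That closes a ring of five atoms: C4, N2, N5, C3 and C1. C4-N2 drops to a single bond. C1-C3 drops to a double bond. The step drawn here, read from left to right, is a 1,3-dipolar cycloaddition of a diazo compound to an alkyne.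

Now the expectations from the structures alone. The forecaster reasoned that C4 would be electron-rich and nucleophilic. It reasoned that the conjugated aldehyde group would activate the alkyne. It expected the tert-butyl group to raise the barrier at the forming C4-C1 bond. The forecaster assumed that the linear triple bond would have to distort. It concluded that the step would be an activated but encumbered addition. The forecaster reasoned that trading a triple bond and a diazo group for two sigma bonds and a conjugated ring double bond would release a great deal of energy. It thought that the weak alkyne pi bond would add to that release.

I need a setting before any energy. The setting, unless another is named: electronic energy, ωB97M-V/def2-TZVP//B3LYP-D3(BJ)/def2-SVP, the gas phase, with a barrier measured from the separated molecules. The calculation gives a 10.7 kcal/mol barrier at ωB97M-V/def2-TZVP//B3LYP-D3(BJ)/def2-SVP in the gas phase, in electronic energy, above the separated molecules. The blind forecast of 13.0 kcal/mol for the barrier in electronic energy above the separated molecules at ωB97M-V/def2-TZVP//B3LYP-D3(BJ)/def2-SVP in the gas phase was 2.3 kcal/mol too high.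

Next I ask where the count starts. The two partners can first sit together as a complex. From that minimum the climb comes out as a 16.4 kcal/mol barrier at ωB97M-V/def2-TZVP//B3LYP-D3(BJ)/def2-SVP in the gas phase, in electronic energy, above the complex of the two partners. Counted from the complex of the two partners the barrier in electronic energy at B3LYP-D3(BJ)/def2-SVP in the gas phase is 8.5 kcal/mol higher than counted from the separated molecules. Keep basis-set superposition in mind: with a double-zeta basis, partners that sit close use each other's basis functions, so the complex and the saddle point both come out a few kcal/mol too low relative to the separated molecules.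

Now I keep the structures fixed. Level after level on the same structures (the saddle point and the minima on both sides, from B3LYP-D3(BJ)/def2-SVP), the barrier in electronic energy above the separated molecules in the gas phase reads 6.4 kcal/mol at B3LYP-D3(BJ)/def2-SVP, 9.7 kcal/mol at B3LYP-D3(BJ)/def2-TZVP, 5.7 kcal/mol at PBE0-D3(BJ)/def2-SVP and 10.7 kcal/mol at ωB97M-V/def2-TZVP. I take the two shifts one at a time. In electronic energy in the gas phase, the change from B3LYP-D3(BJ)/def2-SVP to B3LYP-D3(BJ)/def2-TZVP//B3LYP-D3(BJ)/def2-SVP raises the barrier, counted from the separated molecules, by 3.3 kcal/mol. In electronic energy in the gas phase, the change from B3LYP-D3(BJ)/def2-SVP to PBE0-D3(BJ)/def2-SVP//B3LYP-D3(BJ)/def2-SVP moves the barrier, counted from the separated molecules, by 0.7 kcal/mol: the two values count as about the same.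

Now I follow the step to its end. The path ends with a reaction energy of -54.5 kcal/mol at ωB97M-V/def2-TZVP//B3LYP-D3(BJ)/def2-SVP in the gas phase, in electronic energy, between the minima at the two ends of the path. The geometry's own level has a reaction energy of -50.3 kcal/mol at B3LYP-D3(BJ)/def2-SVP in the gas phase, in electronic energy, between the minima at the two ends of the path. The whole step has a reaction energy of -60.7 kcal/mol at ωB97M-V/def2-TZVP//B3LYP-D3(BJ)/def2-SVP in the gas phase, in electronic energy, between the separate, relaxed molecules of the two sides. As for the reaction energy, the blind forecast of -44.0 kcal/mol for the reaction energy in electronic energy between the separate, relaxed molecules of the two sides at ωB97M-V/def2-TZVP//B3LYP-D3(BJ)/def2-SVP in the gas phase was 16.7 kcal/mol too high.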